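`C[C:1]1=[C:4](c2ccc(Br)cc2)[CH2:9][C:7](=O)[O:8][CH2:6]1`

A: C1 carries a methyl group and C4 a bromophenyl group, and these two carbons share the ring double bond. Next to them sit the methylene carbons C6 and C9. C6 is bonded to the ring oxygen O8, and C9 to the carbonyl carbon C7. C7 and O8 are bonded to each other. The ring has six atoms. The step as drawn is `C[C:1]1=[C:4](c2ccc(Br)cc2)[CH2:9][C:7](=O)[O:8][CH2:6]1>>C[C:1]([C:4](c1ccc(Br)cc1)=[CH2:9])=[CH2:6].O=[C:7]=[O:8]`.

B: Which bonds change?

A: Two bonds break, C9-C7 and C6-O8, and C7 leaves with O8 as carbon dioxide. C9-C4 and C1-C6 each rise to a double bond, and C4-C1 drops to a single bond. O8-C7 rises to a double bond.

B: The step drawn here, read from left to right, is a retro-hetero-Diels-Alder loss of carbon dioxide from a 3,6-dihydro-2-pyranone to a diene.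

A: From these structures the forecaster expected no intermediate, since breaking one bond alone would leave a high-energy diradical or zwitterion. It expected both bonds to lengthen in one passage over a single transition state.

B: Which bond should go first?

A: The forecaster reasoned that the weaker and more polarized C6-O8 would lead and that the stronger C9-C7 would follow. It reasoned that the oxygen lone pair could begin to build the second carbon-oxygen double bond as C6-O8 stretched.

B: What about the height and the position of the transition state?

A: The forecaster reasoned that losing carbon dioxide from such a ring would need high temperatures. The forecaster concluded that the transition state would be central, with both bonds stretched and the diene not yet fully conjugated.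

B: How many stages does the path have?

A: The blind forecast that the path would run in one stage holds: the path runs in one stage. For the energies, what follows is electronic energy at B3LYP-D3(BJ)/def2-SVP in the gas phase wherever nothing else is named, with each barrier counted from the minimum at the reactant end of the path. For the bonds, bond orders are Wiberg bond orders in the IAO basis.

B: How high is the barrier?

A: The climb comes out as a 37.6 kcal/mol barrier in electronic energy above the minimum at the reactant end of the path at B3LYP-D3(BJ)/def2-SVP in the gas phase. Beside it stands a 44.1 kcal/mol barrier in electronic energy above the minimum at the reactant end of the path at ωB97M-V/def2-TZVP//B3LYP-D3(BJ)/def2-SVP in the gas phase. The blind forecast of 44.0 kcal/mol for the barrier in electronic energy above the minimum at the reactant end of the path at B3LYP-D3(BJ)/def2-SVP in the gas phase came out 6.4 kcal/mol too high.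

B: Where does the transition state lie?

A: The transition state lies at 52% of the stretch of the path in which the bonds change. The blind forecast that the transition state would be central holds: judged by how far the bond changes have come, the transition state is central. On C6-O8 and C9-C7, at 51% of the stretch of the path in which the bonds change the electronic energy at B3LYP-D3(BJ)/def2-SVP in the gas phase is 37.6 kcal/mol above the minimum at the reactant end of the path, with C9-C7 at 1.70 Å (bond order 0.69), C6-O8 at 2.24 Å (0.27).

B: Do the two bonds change together or one after the other?

A: The blind forecast that C6-O8 would change before C9-C7 along the path holds: along the path C9-C7 lags behind C6-O8. C6-O8 reaches half of its change at 37% of the stretch of the path in which the bonds change, while C9-C7 reaches half of its change at 64% of that stretch.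

B: And C6-O8 and C9-C7 toward the close of the stretch?

A: At 99% of the stretch of the path in which the bonds change the electronic energy at B3LYP-D3(BJ)/def2-SVP in the gas phase is 17.7 kcal/mol above the minimum at the reactant end of the path, with C9-C7 at 2.34 Å (bond order 0.09), C6-O8 at 2.58 Å (0.02). At 99% of that stretch the path is not yet at its end: the energy there lies 18.2 kcal/mol above the minimum at the product end of the path. The calculation gives a reaction energy of -0.5 kcal/mol in electronic energy between the minima at the two ends of the path at B3LYP-D3(BJ)/def2-SVP in the gas phase.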